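`[CH:8]#[N+:3][CH2-:9].C1COC([C:7]#[N:1])O1>>C1COC([C:7]2=[N:1][CH2:9][N:3]=[CH:8]2)O1`

`C[C:8]#[N+:3][CH2-:9].C1COC([C:7]#[N:1])O1>>C[C:8]1=[N:3][CH2:9][N:1]=[C:7]1C1OCCO1`

The two reactions shown share their class: either one, taken from left to right as drawn, is a 1,3-dipolar cycloaddition of a nitrile ylide to a cyano group.

The hydrogen member and the methyl member share one molecule on the left-hand side, `[N:1]#[C:7]C1OCCO1`: a dioxolane ring whose carbon between the two ring oxygens bears a cyano group, C7 triply bonded to N1. The second molecule on the left-hand side is the nitrile ylide `[CH:8]#[N+:3][CH2-:9]` in the hydrogen member and the nitrile ylide `C[C:8]#[N+:3][CH2-:9]` in the methyl member; in each, C8 is triply bonded to N3, and N3 is bonded to the methylene carbon C9. The right-hand side is a single molecule, `[CH:8]1=[N:3][CH2:9][N:1]=[C:7]1C1OCCO1` in the hydrogen member and `C[C:8]1=[N:3][CH2:9][N:1]=[C:7]1C1OCCO1` in the methyl member. It has a new five-membered ring. The ring runs C7, N1, C9, N3, C8 and back to C7. Two bonds form, C8-C7 and C9-N1, and these close the ring. C7-N1 is a triple bond on the left-hand side and a double bond on the right-hand side. The triple bond of the ylide likewise appears as a double bond in the ring, and the formal charges of the ylide are gone. No two atoms bonded on the left-hand side are apart on the right-hand side. The two members differ in one group, the group on C8: a hydrogen atom in the hydrogen member, a methyl group in the methyl member. On the left-hand side and on the right-hand side alike, that group sits directly on C8, one of the atoms whose bonds change.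

The structures of reactants and products were optimised once, at B3LYP-D3(BJ)/def2-SVP, and both levels use them; reaction energies are ranked with their signs, the more negative being the lower, and not ranked at 1.0 kcal/mol or less apart; either member's reaction energy is a difference between the separate, relaxed molecules of the two sides: right-hand side less left-hand side; neither the kind of energy nor the medium changes: each number is an electronic reaction energy in the gas phase. The hydrogen member's reaction energy at B3LYP/def2-SVP amounts to -60.4 kcal/mol, the methyl member's to -61.7 kcal/mol; the difference comes to 1.3 kcal/mol, and the lower value belongs to the methyl member. Taken at B3LYP-D3(BJ)/def2-SVP, the reaction energy is -64.8 kcal/mol in the hydrogen member's case and -67.9 kcal/mol in the methyl member's: the methyl member is lower in reaction energy by 3.1 kcal/mol. Subtracting the hydrogen member's reaction energy from the methyl member's gives the energy of a formal exchange: the methyl member's reaction forwards, the hydrogen member's backwards. On going from B3LYP/def2-SVP to B3LYP-D3(BJ)/def2-SVP the reaction energy of the hydrogen member shifts by -4.4 kcal/mol, the one of the methyl member by -6.2 kcal/mol; the difference was -1.3 kcal/mol and becomes -3.1 kcal/mol: a change of 1.8 kcal/mol. For this class the count runs over 38 pairs, which draw on 30 reactions: the median shift of a reaction energy is 6.1 kcal/mol in size, the median change of a difference 0.9 kcal/mol; eight in ten differences change by 1.8 kcal/mol or less; a lower member is named at B3LYP/def2-SVP in 31 pairs; at B3LYP-D3(BJ)/def2-SVP that member stays lower in 21, gives way in 1, and the call is too close in 9; this pair is part of that count. For one more pair from the class, the difference at B3LYP/def2-SVP is kept as the estimate at B3LYP-D3(BJ)/def2-SVP, with 1.8 kcal/mol either way covering eight cases out of ten; the lower member stays the lower in 21 of 31 pairs that can be ranked; single reaction energies are shifted at least twice as much, 6.1 kcal/mol against 0.9 kcal/mol in the median; the counts compare one setting with the other and give no verdict on either level. Held against that rule, this pair's difference changes by 1.8 kcal/mol, within the rule's 1.8 kcal/mol; and the methyl member keeps the lower reaction energy from B3LYP/def2-SVP to B3LYP-D3(BJ)/def2-SVP.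

How often such an estimate holds was counted on some computed cases of the class; for further cases it may hold less often.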